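How close can someone get to the barrier and the transition state of this step from the drawing alone?

Let us start with what the forecaster had. It could see the two structures, the bonds that change, the level and the medium. It could see no number from the calculation. The step, as drawn, is `C[B:6](C)[C@@H:3]1[CH:5]=[CH:1][CH:2]=[C:9]1F>>C[B:6](C)[C@:9]1(F)[CH:3]=[CH:5][CH:1]=[CH:2]1`. The step drawn here, read from left to right, is a [1,5]-sigmatropic shift of a boryl group around a cyclopentadiene ring.

Read the drawing slowly. The reactant has a five-membered carbon ring. B6 carries two methyl groups and is bonded to C3, which also bears a hydrogen. C3 is joined to C9 in the ring, and C9 bears the fluorine. The ring double bonds are drawn at C1-C5 and C9-C2. In the product, C9 holds both the boron and the fluorine, and the ring double bonds are drawn at C3-C5 and C2-C1. Reading across the arrow, B6-C9 forms and B6-C3 breaks. C9-C2 and C1-C5 drop to single bonds, while C3-C5 and C2-C1 rise to double bonds.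

Now follow the forecaster. It reasoned that the empty orbital on boron could overlap with C3 and C9 at once. It expected that overlap to make the shift easy. The forecaster argued that fluorine would lower the electron density at C9 and make that carbon a poorer partner for the boron orbital. That should lift the barrier a little. It also expected the forming B6-C9 bond to be slightly longer than the breaking B6-C3 bond. Both bonds should be stretched at the transition state. The forecaster pictured boron bridging the two carbons almost evenly. It concluded that the transition state would be central. It guessed a value for the barrier and a length for each of the two bonds.

Now we can open the calculation and take one item at a time, beginning with the energies. The level is B3LYP-D3(BJ)/def2-TZVP//B3LYP-D3(BJ)/def2-SVP in the gas phase and the energies are given in free energy (low modes after Grimme, 1 M), unless something else is named; a barrier is counted from the reactant at its lowest located minimum. The step as drawn carries a reaction energy in free energy (low modes after Grimme, 1 M) between the separate, relaxed molecules of the two sides at B3LYP-D3(BJ)/def2-TZVP//B3LYP-D3(BJ)/def2-SVP in the gas phase that comes to 5.8 kcal/mol. The climb to the saddle point comes to a barrier of 13.3 kcal/mol in free energy (low modes after Grimme, 1 M) above the reactant at its lowest located minimum at B3LYP-D3(BJ)/def2-TZVP//B3LYP-D3(BJ)/def2-SVP in the gas phase. The blind forecast of 13.0 kcal/mol for the barrier in free energy (low modes after Grimme, 1 M) above the reactant at its lowest located minimum at B3LYP-D3(BJ)/def2-TZVP//B3LYP-D3(BJ)/def2-SVP in the gas phase came out 0.3 kcal/mol too low, which counts as a hit.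

That saddle point has a single imaginary frequency of 338i cm-1. Take the geometry next, one bond at a time. For the new bond, the optimised path has B6-C9 measuring 1.62 Å at the product end of the path, next to B6-C9 measuring 1.79 Å at the transition state. The forecast of 1.96 Å for B6-C9 came out 0.17 Å too long. The bond that breaks starts from B6-C3 measuring 1.61 Å at the reactant end of the path and stands at B6-C3 measuring 1.86 Å at the transition state. For this second bond, the forecast of 1.88 Å for B6-C3 came out 0.02 Å too long, which counts as a hit. Set side by side, B6-C9 at the transition state, 1.79 Å, is shorter than B6-C3, 1.86 Å. The forecaster's guess that the forming bond would be slightly longer than the breaking bond does not hold.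

How far has each bond come at that point? For this question, charges are IAO charges and bond orders are Wiberg bond orders in the IAO basis, at B3LYP-D3(BJ)/def2-SVP. The boron sits between a bond order of 0.54 for B6-C9 at the transition state and a bond order of 0.47 for B6-C3. The ring has a bond order of 1.32 for C3-C5 and a bond order of 1.48 for C2-C1. Beside these stand a bond order of 1.22 for C9-C2 and a bond order of 1.41 for C1-C5. Now the progress of the two bonds at boron: B6-C9 has covered 62% of the way to its product bond order, and B6-C3 has covered 51% of the way to its product bond order. On average the two forming and breaking bonds stand at 57% of their change in bond order. As for the look of the transition state, the blind forecast that the transition state would be central holds: this is a central transition state.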